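`C[C-:8]([CH:4]=[CH2:5])[N+:6]#[C:2]C`

One thing differs between the two reactions: the group on C8. I start with the methyl member, `C[C-:8]([CH:4]=[CH2:5])[N+:6]#[C:2]C>>C[C:8]1=[CH:4][CH2:5][C:2](C)=[N:6]1`. The methoxy member, `CO[C-:8]([CH:4]=[CH2:5])[N+:6]#[C:2]C>>CO[C:8]1=[CH:4][CH2:5][C:2](C)=[N:6]1`, carries a methoxy group on that same atom, and every other atom stays as it was.

Now I place the group. In the reactant, C8 bears the formal negative charge and N6, bonded to it, bears the positive one. I walk along the chain. C5 is the methylene end. C2 is the carbon at the other end of the triple bond from N6. C2-C5 forms, and that closes a ring. The product is a five-membered ring. C8 is no end of that new bond. It sits in the ring, bonded to C4 and N6. C8-C4 rises to a double bond, C4-C5 drops to a single bond, and C2-N6 drops to a double bond. The group therefore stands on an atom that gains no new bond, directly beside C4.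

Two questions now. What does the swap at C8 do to the barrier? And what does each transition state look like?

I need energies, and I fix their terms. Barriers are counted from the reactant at its lowest located minimum; unless something else is named they are given in electronic energy, in the gas phase, at ωB97M-V/def2-TZVP//B3LYP-D3(BJ)/def2-SVP. For the swap at C8, from the methoxy member to the methyl member the barrier in electronic energy above the reactant at its lowest located minimum at ωB97M-V/def2-TZVP//B3LYP-D3(BJ)/def2-SVP in the gas phase goes up by 2.4 kcal/mol, from 7.8 kcal/mol to 10.2 kcal/mol.

Next I take each transition state, one bond at a time. By bond order is meant the Wiberg bond order in the IAO basis, at B3LYP-D3(BJ)/def2-SVP. The bond to ask about is C2-C5, the one new bond of the step. How far has it come in each member? The share of its change in bond order that C2-C5 has made at the transition state of the methoxy member, 24%, and that at the transition state of the methyl member, 25%, are about the same.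

Where on the path do the two saddle points sit? The transition state is early in both members.

Where does each member end? The reaction energy in electronic energy between the separate, relaxed molecules of the two sides at ωB97M-V/def2-TZVP//B3LYP-D3(BJ)/def2-SVP in the gas phase for the methoxy member, -54.4 kcal/mol, is lower than that for the methyl member, -52.0 kcal/mol.

One more pair of barriers remains to set down. The barrier in electronic energy above the reactant at its lowest located minimum at B3LYP-D3(BJ)/def2-SVP in the gas phase for the methyl member, 13.3 kcal/mol, is higher than that for the methoxy member, 10.1 kcal/mol.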